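Two molecules meet: a diazo compound with a terminal methylene group, and an enal whose carbon-carbon double bond bears a methyl group at one end and an aldehyde group at the other.

`[CH2:5]=[N+:7]=[N-:6].C/[CH:8]=[CH:9]/C=O>>C[C@H:8]1[CH2:5][N:7]=[N:6][C@@H:9]1C=O`

The product as drawn is a ring of five atoms that keeps a nitrogen-nitrogen double bond. Two bonds form, C5-C8 and N6-C9. In the calculation, the reactant end of the path is one complex in which the two partners lie side by side.

Reactant end of the path, transition state, product end: in that order, the Wiberg orders (IAO basis, at B3LYP-D3(BJ)/def2-SVP) of the bonds that change: C5-C8 0.01, 0.42, 0.98; N6-C9 0.00, 0.19, 0.96; C5-N7 1.48, 1.27, 0.99; C8-C9 1.81, 1.47, 0.98; N7-N6 2.34, 2.36, 1.97.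

C5-C8 joins the methylene carbon of the diazo compound to the alkene carbon that bears the methyl group, and N6-C9 joins the terminal nitrogen to the alkene carbon next to the aldehyde group. By the computed orders, among the bonds that form or break the one furthest along at the transition state is C5-C8, which forms, at 42% of its change in bond order; the one least far along is N6-C9, which forms, at 20%.

A synchronicity of 1 would mean that the bonds that form or break (C5-C8 and N6-C9) have all gone through the same share of their change in bond order at the transition state; it is 0.64, and the bonds that only change their order are not counted in it.

In e, and once more in the order reactant end of the path, transition state, product end, the labelled atoms bear these IAO charges, at B3LYP-D3(BJ)/def2-SVP: C5 -0.42, -0.27, -0.18; N7 0.23, 0.16, -0.09; N6 -0.16, -0.06, -0.12; C8 -0.04, -0.08, -0.13; C9 -0.22, -0.26, -0.09.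

C5 is the methylene carbon, bonded as drawn to two hydrogens and to the central nitrogen N7. The calculation finds that on the way to the transition state C5 has become more positive by 0.15 e: the largest such shift among the labelled atoms.

Most of the shift in charge on the labelled atoms comes after the transition state.

The Wiberg orders of an atom's own changing bonds, summed at the reactant end of the path, then at the transition state, then at the product end: C5 (C5-C8 and C5-N7): 1.49, 1.69, 1.97, with a value at the transition state that is neither its lowest nor its highest by as much as 0.10.

For the closing of the ring between the diazo compound and the enal the computed path has a barrier in electronic energy above the separated molecules at ωB97M-V/def2-TZVP//B3LYP-D3(BJ)/def2-SVP in the gas phase that comes to 11.5 kcal/mol.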